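How does this ring give up its two hydrogens, and how high is the barrier on the way?

Let us begin with the groups around the reacting atoms, in the step as drawn: `Clc1cccc(N2[CH2:8][CH:5]=[CH:6][CH2:7]2)c1>>Clc1cccc(-n2[cH:8][cH:5][cH:6][cH:7]2)c1.[H][H]`. H8 sits on C8 and H7 sits on C7. Each of these two carbons also carries a second hydrogen, which stays in place. Both C7 and C8 are bonded to the ring nitrogen, and that nitrogen carries a benzene ring with a chlorine at its meta position. C8 is bonded to C5 and C7 is bonded to C6, and C5 and C6 share the double bond of the starting ring. From the drawing, H8-C8 and C7-H7 break and H8-H7 forms. As drawn, from left to right, this step is a loss of dihydrogen from a five-membered ring (a 1,4-elimination across the ring).

Before any number, think about what a forecaster made of these structures. The forecaster reasoned that C7 and C8 were nearly alike, since the aryl group on nitrogen would distinguish neither of them. It expected the two carbon-hydrogen bonds to stretch in step, with H8-H7 forming between them. The forecaster argued that this loss of two hydrogens across the ring was an allowed pericyclic pattern, so the path should run in a single stage through one transition state. The forecaster judged that this transition state should sit near the middle of the path, because the step should be roughly thermoneutral. It expected the barrier to be costly, because a diffuse array would have to bring two hydrogens close together. The forecaster assumed that the nitrogen lone pair would give only limited help.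

Now to the path itself. The level is B3LYP-D3(BJ)/def2-SVP in the gas phase, the energies are given in electronic energy and a barrier is counted from the minimum at the reactant end of the path, unless something else is named. By bond order is meant the Wiberg bond order in the IAO basis.

Where does the transition state lie? The transition state comes at 36% of the stretch of the path in which the bonds change. For H8 and H7 at that saddle point, once 36% of the stretch of the path in which the bonds change lies behind, the electronic energy at B3LYP-D3(BJ)/def2-SVP in the gas phase has come to 54.9 kcal/mol above the minimum at the reactant end of the path; H8-H7 measures 1.11 Å (bond order 0.39), H8-C8 measures 1.50 Å (0.48), C7-H7 measures 1.49 Å (0.49).

How far have the bonds changed there? The blind forecast that the transition state would be central holds: at the transition state the three forming and breaking bonds stand, on average, at 45% of their change in bond order; under 40% counts as early and over 60% as late, so it is central; the per cent of the stretch measures something else, the place on the way. At the transition state, H8-C8 and C7-H7 are about equally far along.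

And do the bonds change together or one after the other? The blind forecast that the two bonds would change together along the path holds: along the path H8-C8 and C7-H7 change together. Along the path H8-C8 and H8-H7 change together. On the number of stages, the blind forecast that the path would run in one stage holds: along the path the bonds change in one stage.

How high is the climb to that saddle point? The calculation gives a 56.0 kcal/mol barrier at ωB97M-V/def2-TZVP//B3LYP-D3(BJ)/def2-SVP in the gas phase, in electronic energy, above the minimum at the reactant end of the path, and beside it stands a 54.9 kcal/mol barrier at B3LYP-D3(BJ)/def2-SVP in the gas phase, in electronic energy, above the minimum at the reactant end of the path. The blind forecast of 42.0 kcal/mol for the barrier in electronic energy above the minimum at the reactant end of the path at B3LYP-D3(BJ)/def2-SVP in the gas phase proved 12.9 kcal/mol too low.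

Then turn back to H8-H7 and its two neighbours, where once 91% of the stretch of the path in which the bonds change lies behind, the electronic energy at B3LYP-D3(BJ)/def2-SVP in the gas phase has come to 26.4 kcal/mol above the minimum at the reactant end of the path; H8-H7 measures 0.77 Å (bond order 0.92), H8-C8 measures 2.06 Å (0.06), C7-H7 measures 2.06 Å (0.06). At 91% of that stretch the path is not yet at its end: the energy there lies 16.1 kcal/mol above the minimum at the product end of the path. The step has a 10.3 kcal/mol reaction energy at B3LYP-D3(BJ)/def2-SVP in the gas phase, in electronic energy, between the minima at the two ends of the path. At this level, in electronic energy, the step is more uphill than the roughly thermoneutral one that the forecaster expected.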